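Question: for the rearrangement `C[NH:5][CH2:6][C:1](C)(C)[O:4]N>>C[NH:5][C:1](C)(C)[CH2:6][O:4]N`, what do the transition state and the barrier look like, and how far off was a forecast made from the structures alone?

The forecaster could see the two drawn structures, `C[NH:5][CH2:6][C:1](C)(C)[O:4]N` and `C[NH:5][C:1](C)(C)[CH2:6][O:4]N`, the list of bonds that change, and the method that was to be applied. It could see no energy, no distance and no bond order. The drawings show this much. C1 carries two methyl groups and the aminooxy oxygen O4. Its neighbour C6 is a methylene carbon that carries the methylamino nitrogen N5. In the product the two heteroatoms have changed places. C1-N5 forms and C6-O4 forms, while C1-O4 breaks and C6-N5 breaks. The carbon-carbon bond between C1 and C6 is drawn unchanged on both sides. The reacting atoms C1, O4, C6 and N5 make up a ring of four atoms at the transition state.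

From this the forecaster reasoned that two groups swap between adjacent carbons in one act, with both migrating atoms bridging the two carbons at once. It reasoned that such an exchange should be costly, since both old bonds would have to be largely given up while the new ones are still unmade, and that the four-membered arrangement would allow only poor overlap. The forecaster thought that the substituents would ease the climb somewhat. The two methyl groups on C1 were expected to support positive character there as the oxygen departs. The lone pair on N5 was expected to make the nitrogen a good internal nucleophile toward C1. The forecaster judged that O4 should be a reasonable leaving atom. It expected these aids to bring the barrier down without changing its order of size. On the energy balance the forecaster argued that moving the amine to the tertiary carbon and the aminooxy group to the primary one would roughly cancel, so that the transition state should be central. For the bridging distances at C1 the forecaster assumed values typical of such a ring, and it expected the one to nitrogen to be slightly the longer of the two.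

Now the calculation, beginning with the geometry. The oxygen starts out bonded to the tertiary carbon, with C1-O4 measuring 1.44 Å at the reactant end of the path. The optimised saddle point has C1-O4 measuring 2.48 Å at the transition state. On this distance, the forecast of 2.00 Å for C1-O4 came out 0.48 Å too short. The nitrogen approaches the same carbon, and the structure shows C1-N5 measuring 1.71 Å, to be set beside C1-N5 measuring 1.47 Å at the product end of the path. The blind forecast of 2.08 Å for C1-N5 at the transition state came out 0.37 Å too long. At the other carbon the saddle point has C6-N5 measuring 1.62 Å and C6-O4 measuring 2.27 Å.

How far has each bond come? A word on terms: by bond order is meant the Wiberg bond order in the IAO basis, by charge the IAO charge, at B3LYP-D3(BJ)/def2-SVP. For the two bonds at C1, C1-O4 has covered 94% of the way to its product bond order at the transition state, and C1-N5 has covered 64% of the way to its product bond order. For the two bonds at C6, C6-N5 has covered 29% of the way to its product bond order, and C6-O4 has covered 13% of the way to its product bond order. The guess that both old bonds would be largely given up while the new ones are still unmade holds for the oxygen but not for the nitrogen. The oxygen goes from O4 with a charge of -0.35 e at the reactant end of the path to O4 with a charge of -0.72 e at the transition state. Over the whole set, the four forming and breaking bonds have made 50% of their change in bond order on average. As to where the saddle point lies on the path, the blind forecast that the transition state would be central holds: this is a central transition state.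

Last comes the height of the climb. The convention is as follows: barriers are counted from the minimum at the reactant end of the path; unless something else is named they are given in electronic energy, in the gas phase, at M06-2X/def2-TZVP//B3LYP-D3(BJ)/def2-SVP. The two minima are separated by a 3.5 kcal/mol reaction energy in electronic energy between the minima at the two ends of the path at M06-2X/def2-TZVP//B3LYP-D3(BJ)/def2-SVP in the gas phase. At this level the reaction is somewhat more uphill than the rough balance that the forecaster expected. The saddle point stands for an 82.3 kcal/mol barrier in electronic energy above the minimum at the reactant end of the path at M06-2X/def2-TZVP//B3LYP-D3(BJ)/def2-SVP in the gas phase. Regarding this energy, the blind forecast of 58.0 kcal/mol for the barrier in electronic energy above the minimum at the reactant end of the path at M06-2X/def2-TZVP//B3LYP-D3(BJ)/def2-SVP in the gas phase came out 24.3 kcal/mol too low.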